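The forecaster saw the structures of this step, the bonds that change, the level and the medium, and it saw no number from the calculation. Drawn out, the step is `C/[N:6]=[CH:2]/[C:4](Oc1ccccc1)=[C:8](/C)[CH3:7]>>C[NH:6]/[CH:2]=[C:4](/Oc1ccccc1)[C:8](C)=[CH2:7]`.

As drawn, from left to right, this step is a [1,5] sigmatropic shift of hydrogen from a methyl group, cis to the imine carbon and facing the lone pair of nitrogen, to the nitrogen of a 1-azadiene, giving a dienamine.

Reading the drawing from the left, N6 carries a methyl group and is double-bonded to C2. C2 is joined to C4, which carries the phenoxy group, and C4 is double-bonded to C8. C8 carries a methyl group and the methyl carbon C7, and C7 holds H7. H7-C7 breaks and H7-N6 forms. C7-C8 rises to a double bond, and so does C4-C2. C8-C4 drops to a single bond, and so does C2-N6.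

The forecaster reasoned that the barrier should come from sharing the hydrogen between two atoms held apart by the chain while the pi bonds reorganize. The nitrogen lone pair and the electronegativity of nitrogen should help somewhat with a partly protonic hydrogen in flight. Going from an imine to an enamine should put the transition state near the middle of the path. At that point H7-C7 should be stretched and H7-N6 should be the shorter of the two, because its equilibrium length should be shorter. The forecaster concluded with a figure for the barrier and a length for each of these two bonds.

Now to the calculation. Unless something else is named, an energy here is an electronic energy at B3LYP-D3(BJ)/def2-TZVP on geometries from B3LYP-D3(BJ)/def2-SVP in the gas phase and a barrier is counted from the minimum at the reactant end of the path. For the height of the climb, the calculation gives a 28.8 kcal/mol barrier at B3LYP-D3(BJ)/def2-TZVP//B3LYP-D3(BJ)/def2-SVP in the gas phase, in electronic energy, above the minimum at the reactant end of the path. The blind forecast of 33.0 kcal/mol for the barrier in electronic energy above the minimum at the reactant end of the path at B3LYP-D3(BJ)/def2-TZVP//B3LYP-D3(BJ)/def2-SVP in the gas phase turned out 4.2 kcal/mol too high. The whole step carries a 4.6 kcal/mol reaction energy at B3LYP-D3(BJ)/def2-TZVP//B3LYP-D3(BJ)/def2-SVP in the gas phase, in electronic energy, between the minima at the two ends of the path. Along the way, the path has a single stage.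

Now the hydrogen itself. The calculation has H7-C7 at 1.10 Å at the reactant end of the path. Next comes H7-C7 at 1.41 Å at the transition state. The forecast of 1.40 Å for H7-C7 turned out 0.01 Å too short, which counts as a hit. On the nitrogen side the optimised structure has H7-N6 at 1.31 Å. The forecast of 1.32 Å for H7-N6 turned out 0.01 Å too long, which counts as a hit. The finished dienamine carries H7-N6 at 1.02 Å at the product end of the path.

Lengths tell only part of the story of a moving hydrogen, and the bond orders come next. By bond order is meant the Wiberg bond order in the IAO basis, by charge the IAO charge, at B3LYP-D3(BJ)/def2-SVP. For the bonds to H7, the saddle point has an H7-C7 bond order of 0.43 at the transition state and an H7-N6 bond order of 0.46. The chain shows a C7-C8 bond order of 1.32 and a C4-C2 bond order of 1.31. Beside them stand a C8-C4 bond order of 1.40 and a C2-N6 bond order of 1.53.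

How far have the bonds to H7 come? H7-C7 stands at 54% of its change in bond order, and H7-N6 stands at 50% of its change in bond order. The two forming and breaking bonds have made 52% of their change in bond order on average. H7-C7 and H7-N6 are about equally far along at the transition state, and the pair shows a synchronicity of 0.96 at the transition state. On the position of the saddle point along the path: the blind forecast that the transition state would be central holds: the transition state is central.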